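`C[C:7]1=[C:1](Oc2ccccc2)[CH2:9]O[CH2:4]1>>C[c:7]1[c:1](Oc2ccccc2)[cH:9]o[cH:4]1.[H][H]`

`CC(C)(C)[C:1]1=[C:7](C)[CH2:4]O[CH2:9]1>>CC(C)(C)[c:1]1[c:7](C)[cH:4]o[cH:9]1.[H][H]`

As drawn, from left to right, either reaction is a loss of dihydrogen from a five-membered ring (a 1,4-elimination across the ring).

The single change between the two structures lies on C1: the phenoxy member carries there an oxygen linked to a benzene ring, the tert-butyl member a quaternary carbon bearing three methyl groups. Apart from that group, the two reactants share one skeleton: a dihydrofuran, a five-membered ring of C1, C7, C4, the ring oxygen and C9. It has a double bond C1-C7, a methyl group on C7, and methylene carbons at C4 and C9, each bonded to the ring oxygen. In both members the same bonds change. The C4-H4 bond and the H9-C9 bond break, and the new bond H9-H4 forms. Within the ring, C1-C7 drops to a single bond, while C9-C1 and C7-C4 each rise to a double bond. The varied group stands on C1, an atom that keeps all its neighbours and is bonded directly to C9, which gives up H9; C4, which gives up H4, lies further off, beyond C7. The atoms of the group take part in none of the bonds that form or break. The products are dihydrogen and a furan with the methyl group on C7 and the varied group on C1.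

No structure is optimised anew in the solvent model: the geometries are the gas-phase ones; all barriers here are electronic energies from one level, B3LYP-D3(BJ)/def2-SVP; both members' barriers are counted from the reactant at its lowest located minimum; a gap is called only where it is larger than 1.0 kcal/mol. In the gas phase the calculation gives 51.6 kcal/mol for the phenoxy member and 50.3 kcal/mol for the tert-butyl member; the gap is 1.3 kcal/mol, and the lower barrier is the tert-butyl member's. For the phenoxy member the barrier in a conductor-like polarizable continuum model of toluene is 51.7 kcal/mol, for the tert-butyl member it is 50.3 kcal/mol: the tert-butyl member has the lower one, by 1.4 kcal/mol. With the change of medium the phenoxy member's barrier moves by +0.1 kcal/mol and the tert-butyl member's by 0.0 kcal/mol: the gap (the tert-butyl member's barrier less the phenoxy member's) goes from -1.3 kcal/mol to -1.4 kcal/mol and so moves by 0.1 kcal/mol. Over 213 counted pairs, made of 178 reactions of this class, barriers move by 0.4 kcal/mol in the median, gaps by 0.1 kcal/mol, each taken without its sign; in eight of ten pairs the gap moves by 0.1 kcal/mol at most; where the gap is called in the gas phase, in 60 pairs, the order holds in the conductor-like model of toluene in 53, turns in none and is too close to call in 7; the count holds this pair too. If a further pair of this class is in question, the gap in the gas phase stands for the gap in the conductor-like model of toluene, give or take 0.1 kcal/mol in eight cases of ten; a single barrier is another matter: its median move, 0.4 kcal/mol, is at least twice the gap's, 0.1 kcal/mol; these numbers are on the change of medium alone, not on how true the continuum model is. This pair's own move of the gap, 0.1 kcal/mol, lies within the 0.1 kcal/mol of eight in ten; the pair's order holds: the tert-butyl member has the lower barrier in the gas phase and in the conductor-like model of toluene.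

How often such an estimate holds was counted on some computed cases of the class; for further cases it may hold less often.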